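I make things for a living, so I start with the drawing. `Clc1ccccc1C(c1ccccc1Cl)[S@H+:3][SiH2-:2]>>Clc1ccccc1C(c1ccccc1Cl)[S:3][SiH3:2]` The left side is a single molecule with a three-coordinate sulfur, S3, that bears a formal plus charge. S3 holds three partners: the hydrogen H3, the silicon Si2, and a carbon that bears one hydrogen and two chlorophenyl rings. Each ring has its chlorine on the carbon next to the point of attachment. Si2 carries a formal minus charge and two hydrogens of its own, and no other group. The two charged atoms are neighbours. H3 has no drawn link to Si2 on this side; the two are joined only through S3.

On the right side the formal charges are gone. Si2 now carries three hydrogens, and S3 holds only Si2 and the carbon with the two rings. The right side is again a single molecule, so this is a move within one molecule. As drawn, Si2-H3 forms and S3-H3 breaks. The rings and their chlorines appear unchanged on both sides.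

The step drawn here, read from left to right, is a shift of a hydrogen from sulfur to silicon in the Lewis adduct of a silylene with a single thiol molecule, the second half of the insertion into the S-H bond, computed in the gas phase.

For all that comes next, unless the sentence names something else, read every energy as electronic energy at B3LYP-D3(BJ)/def2-SVP in the gas phase and every barrier as measured from the minimum at the reactant end of the path. Likewise, bond orders are Wiberg bond orders in the IAO basis and charges are IAO charges. The path runs in one stage.

The atom to watch is H3, with its distances to S3 and to Si2. 10% into the stretch of the path in which the bonds change, the electronic energy at B3LYP-D3(BJ)/def2-SVP in the gas phase stands at 10.4 kcal/mol above the minimum at the reactant end of the path; Si2-H3 is 2.20 Å long (bond order 0.09), S3-H3 is 1.37 Å long (0.88).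

Where does the transition state lie? 57% of the stretch of the path in which the bonds change lies before the transition state.

And judged by the bond orders, what kind of transition state is it? Early or late is judged here by the bond orders: on average the two forming and breaking bonds have come 54% of their way at the transition state (early under 40%, late over 60%), which makes it central; the place on the way, in per cent of the stretch, is a second measure.

What does it cost to pass H3 across from S3 to Si2, and how high is the climb? The computed climb is a 14.5 kcal/mol barrier at B3LYP-D3(BJ)/def2-SVP in the gas phase, in electronic energy, above the minimum at the reactant end of the path, beside a 17.7 kcal/mol barrier at ωB97M-V/def2-TZVP//B3LYP-D3(BJ)/def2-SVP in the gas phase, in electronic energy, above the minimum at the reactant end of the path.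

Then H3 again, now beyond the transition state, with S3 and Si2 on either side of it. 97% into the stretch of the path in which the bonds change, the electronic energy at B3LYP-D3(BJ)/def2-SVP in the gas phase stands at 6.1 kcal/mol above the minimum at the reactant end of the path; Si2-H3 is 1.50 Å long (bond order 0.88), S3-H3 is 2.03 Å long (0.10).

The path goes on beyond the point at 97% of that stretch: the energy there is still 49.9 kcal/mol above the minimum at the product end of the path. The calculation gives a reaction energy of -43.8 kcal/mol at B3LYP-D3(BJ)/def2-SVP in the gas phase, in electronic energy, between the minima at the two ends of the path.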